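`COC(=O)[C:9]1=[C:4](C(C)(C)C)[CH2:7][C:1](=[O:5])[CH2:8]1`

Note to self on this one: C7-C1 and C8-C1 have to break in `COC(=O)[C:9]1=[C:4](C(C)(C)C)[CH2:7][C:1](=[O:5])[CH2:8]1>>COC(=O)[C:9]([C:4](C(C)(C)C)=[CH2:7])=[CH2:8].[C-:1]#[O+:5]`, and C7-C4, C9-C8, C1-O5 and C4-C9 have to change order. As drawn, from left to right, this step is a cheletropic loss of carbon monoxide from a cyclic ketone to a diene.

The reactant `COC(=O)[C:9]1=[C:4](C(C)(C)C)[CH2:7][C:1](=[O:5])[CH2:8]1` is a five-membered ring of carbons: C1, C7, C4, C9 and C8 in that order, with C8 joined back to C1. C1 is the ketone carbon and carries O5 as its carbonyl oxygen. Its two ring neighbours, C7 and C8, are methylene groups with two hydrogens each. The other two ring atoms, C4 and C9, share the ring's double bond. C4 carries a tert-butyl group and is bonded to C7. C9 carries a methyl ester group, attached through the ester's carbonyl carbon, and is bonded to C8. Neither substituent stands on C1 or on either methylene carbon. No hydrogen changes its carbon in this step, and both substituents stay where they are.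

Once C7-C1 and C8-C1 are broken, C1 leaves with O5 as carbon monoxide, `[C-:1]#[O+:5]`. C1-O5 rises to a triple bond as drawn, with a formal negative charge on C1 and a formal positive charge on O5. The ring is gone, and the diene `COC(=O)[C:9]([C:4](C(C)(C)C)=[CH2:7])=[CH2:8]` is an open chain: C7-C4 rises to a double bond, C9-C8 rises to a double bond, and C4-C9 drops to a single bond. C7 and C8 are now methylene ends.

Electronic energies in the gas phase, barriers from the reactant at its lowest located minimum; both levels on geometries from B3LYP-D3(BJ)/def2-SVP. +2.3 kcal/mol: by so much this step's barrier moves from M06-2X/def2-TZVP, 56.4 kcal/mol, to ωB97M-V/def2-TZVP, 58.7 kcal/mol. That move has a median of +2.4 kcal/mol in its class (378 steps computed alike) and runs from +2.0 kcal/mol to +2.7 kcal/mol in eight of ten: this step lies inside that span. The barrier at M06-2X/def2-TZVP with the class's median added came within 0.4 kcal/mol of the barrier at ωB97M-V/def2-TZVP in eight of ten or more of these steps: allow for as much on a next step of the class. Tried on this step: 58.8 kcal/mol expected, 58.7 kcal/mol found at ωB97M-V/def2-TZVP: off by 0.1 kcal/mol, inside the allowance.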